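The question is which bonds change in the step `COC(=O)C[N+:9](=[CH2:6])[C-:4](C)[CH:7]=[C:10](C)[CH3:3]>>COC(=O)C[N:9]([CH3:6])/[C:4](C)=[CH:7]\[C:10](C)=[CH2:3]`, where its transition state lies and how high its barrier is. H3-C6 forms and H3-C3 breaks, so H3 passes from C3 to C6. As drawn, from left to right, this step is a [1,6] shift of hydrogen from a methyl group, cis to the dipole on the far carbon of the vinyl group, to the methylene end of a vinyl azomethine ylide, giving an N-methyl-1-aminodiene.

Read the reactant atom by atom. N9 carries a formal positive charge and C4 a formal negative one, and these two atoms are joined. N9 also holds C6, a methylene carbon bound to it by a double bond, and the methylene group that leads to the methyl ester group. C4 carries a methyl group and is joined to C7, and C7 is joined by a double bond to C10. C10 holds two methyl groups, and C3 is the carbon of one of them. The chain between the carbon that gives up H3 and the carbon that takes it up runs C3, C10, C7, C4, N9, C6.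

In the product both formal charges are gone. N9-C6 drops to a single bond, and C6 is a methyl group on N9. C7-C4 rises to a double bond, C10-C7 drops to a single bond and C3-C10 rises to a double bond, so C3 is a methylene carbon of the diene. The methyl group on C4, the other methyl group on C10 and the ester arm are drawn alike on both sides.

The open questions concern the path from the reactant end to the product end. Unless something else is named, an energy here is an electronic energy at B3LYP-D3(BJ)/def2-SVP in the gas phase and a barrier is counted from the minimum at the reactant end of the path. By bond order is meant the Wiberg bond order in the IAO basis, by charge the IAO charge.

Where does the transition state lie? 36% of the stretch of the path in which the bonds change lies before the transition state. The atoms to watch are H3, C3 and C6. At 36% of the stretch of the path in which the bonds change, the electronic energy at B3LYP-D3(BJ)/def2-SVP in the gas phase is 2.1 kcal/mol above the minimum at the reactant end of the path, with H3-C6 at 1.56 Å (bond order 0.32), H3-C3 at 1.25 Å (0.62).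

How high is the barrier? The calculation gives a barrier of 2.1 kcal/mol at B3LYP-D3(BJ)/def2-SVP in the gas phase, in electronic energy, above the minimum at the reactant end of the path. Beside it stands a barrier of 4.2 kcal/mol at ωB97M-V/def2-TZVP//B3LYP-D3(BJ)/def2-SVP in the gas phase, in electronic energy, above the minimum at the reactant end of the path.

How far have the forming and breaking bonds come at the transition state? Early or late is judged here by the bond orders: on average the two forming and breaking bonds have come 29% of their way at the transition state (early under 40%, late over 60%), which makes it early; the place on the way, in per cent of the stretch, is a second measure. The path runs in one stage.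

The same three atoms, H3, C3 and C6, are the ones to look at next. At 97% of the stretch of the path in which the bonds change, the electronic energy at B3LYP-D3(BJ)/def2-SVP in the gas phase is 19.6 kcal/mol below the minimum at the reactant end of the path, with H3-C6 at 1.10 Å (bond order 0.89), H3-C3 at 1.96 Å (0.05). The path goes on beyond the point at 97% of that stretch: the energy there is still 6.6 kcal/mol above the minimum at the product end of the path. The shift carries a -26.2 kcal/mol reaction energy at B3LYP-D3(BJ)/def2-SVP in the gas phase, in electronic energy, between the minima at the two ends of the path.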